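The reaction as drawn for the oxazol-2-yl member is `Clc1ccc(/[CH:4]=[S+:5]/[O-:8])cc1.c1coc([C:6]#[CH:3])n1>>Clc1ccc([C@@H:4]2[S:5][O:8][CH:3]=[C:6]2c2ncco2)cc1`. One partner, `[O-:8]/[S+:5]=[CH:4]/c1ccc(Cl)cc1`, carries a chlorophenyl ring on C4, and C4 is doubly bonded to S5, which in turn bears O8. The alkyne `[CH:3]#[C:6]c1ncco1` has a hydrogen on its terminal carbon C3, while C6 bears the oxazol-2-yl ring. In the other member, `Clc1ccc(/[CH:4]=[S+:5]/[O-:8])cc1.FC(F)(F)[C:6]#[CH:3]>>FC(F)(F)[C:6]1=[CH:3][O:8][S:5][C@@H:4]1c1ccc(Cl)cc1`, a trifluoromethyl group takes the place of that ring on C6, and all else is the same. Two new bonds form, C4-C6 and O8-C3, closing a ring of five atoms. C4-S5 drops to a single bond, and C6-C3 is drawn triple in the alkyne and double in the product. The group that varies therefore stands directly on one end of the new C4-C6 bond, next to the chlorophenyl ring that C4 brings.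

The forecaster reasoned that the oxazol-2-yl ring would take up charge building on C6 by conjugation. The forecaster thought the trifluoromethyl group would pull through induction alone and would offer no pi system for that charge. It expected a contact between that group and the chlorophenyl ring to add to the trifluoromethyl barrier. The forecaster argued that the flat azole ring could rotate clear of the aryl group. The forecaster expected the oxazol-2-yl member to have the lower barrier, and it guessed a definite size for the gap.

Unless something else is named, an energy here is an electronic energy at ωB97M-V/def2-TZVP on geometries from B3LYP-D3(BJ)/def2-SVP in the gas phase, and a barrier is counted from the separated molecules. On the direction of the effect, the blind forecast that the oxazol-2-yl member would have the lower barrier does not hold: the barrier in electronic energy above the separated molecules at ωB97M-V/def2-TZVP//B3LYP-D3(BJ)/def2-SVP in the gas phase for the oxazol-2-yl member, 16.3 kcal/mol, is higher than that for the trifluoromethyl member, 14.4 kcal/mol. The blind forecast of 2.0 kcal/mol for the gap by which the oxazol-2-yl member would lie below the other, both barriers taken in electronic energy above the separated molecules at ωB97M-V/def2-TZVP//B3LYP-D3(BJ)/def2-SVP in the gas phase, came out 3.9 kcal/mol too large. Read from one member to the other, the barrier in electronic energy above the separated molecules at ωB97M-V/def2-TZVP//B3LYP-D3(BJ)/def2-SVP in the gas phase of the oxazol-2-yl member lies 1.9 kcal/mol above that of the trifluoromethyl member.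

What do the two transition states look like? By bond order is meant the Wiberg bond order in the IAO basis, by charge the IAO charge, at B3LYP-D3(BJ)/def2-SVP. The transition state is early in both members, and the two members are about the same in the mean share of their change in bond order that the two forming bonds have made, the charge on C4 and the charge on C3, all at the transition state. The atom carrying the varied group is the place to look next. The charge on C6 at the transition state of the trifluoromethyl member, -0.17 e, is more negative than that at the transition state of the oxazol-2-yl member, -0.11 e. On the oxygen that meets C3, the charge on O8 at the transition state of the trifluoromethyl member, -0.67 e, is more negative than that at the transition state of the oxazol-2-yl member, -0.64 e.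

How evenly do the two new bonds change? At the transition state of the trifluoromethyl member, O8-C3 and C4-C6 are about equally far along. Across the pair, the synchronicity at the transition state of the oxazol-2-yl member, 0.75, is smaller than that at the transition state of the trifluoromethyl member, 0.93.

Where does each step end? The oxazol-2-yl member comes to a reaction energy of -58.5 kcal/mol in electronic energy between the separate, relaxed molecules of the two sides at ωB97M-V/def2-TZVP//B3LYP-D3(BJ)/def2-SVP in the gas phase for the oxazol-2-yl member. The trifluoromethyl member comes to a reaction energy of -59.5 kcal/mol in electronic energy between the separate, relaxed molecules of the two sides at ωB97M-V/def2-TZVP//B3LYP-D3(BJ)/def2-SVP in the gas phase for the trifluoromethyl member.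

A final pair of barriers lets the reader see how far the effect hangs on the method. The oxazol-2-yl member shows a barrier for the oxazol-2-yl member of 5.4 kcal/mol in electronic energy above the separated molecules at B3LYP-D3(BJ)/def2-SVP in the gas phase. The trifluoromethyl member shows a barrier for the trifluoromethyl member of 4.4 kcal/mol in electronic energy above the separated molecules at B3LYP-D3(BJ)/def2-SVP in the gas phase.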